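`N[CH-:1][N+:8](O)=[CH2:4].[CH4:2]`

An amino group sits on the reacting carbon C1 and a hydroxy group on its neighbour N8 in the reaction `N[CH-:1][N+:8](O)=[CH2:4].[CH4:2]>>N[CH:1]([N:8](O)[CH3:4])[CH3:2]`. A carbon-carbon bond forms, a carbon-hydrogen bond forms, a carbon-hydrogen bond breaks and a carbon-nitrogen double bond becomes a single bond: this step and the other members of its class, steps that start from two molecules, taken from a public data set and computed anew, share this pattern of bonds. The sorting looks at the changing bonds and at which of them share an atom, at nothing beyond in the molecules; the members hold up to 10 non-hydrogen atoms. The partner of methane is an open chain in which C1, carrying one hydrogen and a formal negative charge, is joined to N8, which carries a formal positive charge and a double bond to the methylene carbon C4. Methane contributes its carbon C2 and one of its four hydrogens, H2. In the same step C2-H2 breaks, C1-C2 forms at the carbon that bears the amino group, and C4-H2 forms at the methylene carbon, on the other side of N8. The product `[CH3:2][CH:1](N)[N:8]([CH3:4])O` carries no formal charge: C1 now bears the amino group, a hydrogen, N8 and the new methyl group built on C2, C4 has become a methyl group holding the former H2, and N8 bears the hydroxy group and single bonds to C1 and C4. Electronic energies in the gas phase, barriers from the separated molecules; both levels on geometries from B3LYP-D3(BJ)/def2-SVP. The barrier of this step: 31.2 kcal/mol at M06-2X/def2-TZVP; 30.4 kcal/mol at ωB97M-V/def2-TZVP; the move, -0.8 kcal/mol. Of its class 78 steps are computed alike: for them that move has a median of -1.2 kcal/mol, and eight of ten lie between -1.8 kcal/mol and -0.5 kcal/mol: this step lies inside that span. For a next step computed alike expect the barrier at ωB97M-V/def2-TZVP within 0.7 kcal/mol of its barrier at M06-2X/def2-TZVP plus the class's median: it held in eight of ten or more of these steps. Taken as it is, this step's barrier at M06-2X/def2-TZVP misses the one at ωB97M-V/def2-TZVP by 0.8 kcal/mol; with the median added the sum reads 30.0 kcal/mol and misses by 0.4 kcal/mol: within the allowance. This step is one of the 78 steps counted.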